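`N#CC[C:2]1(CC#N)[N:9]=[N:3][C:7]2(CCCC2)[S:1]1`

What becomes of the bonds C2-N9 and N3-C7 in `N#CC[C:2]1(CC#N)[N:9]=[N:3][C:7]2(CCCC2)[S:1]1>>N#CC[C:2](CC#N)=[S+:1][C-:7]1CCCC1.[N:9]#[N:3]`?

The step drawn here, read from left to right, is a loss of dinitrogen from a 2,5-dihydro-1,3,4-thiadiazole to a reactive thiocarbonyl ylide, which goes on to a thiirane in the Barton-Kellogg olefination.

Which bonds are gone on the product side? C2-N9 and N3-C7 both break. The reactant is one molecule built on a five-membered ring of C2, N9, N3, C7 and S1, and these two bonds are the links that tie the nitrogen pair to the two ring carbons. Losing both of them opens the ring at two places and lifts N9 and N3 out of it as a unit.

What does that unit become? It is dinitrogen, the smaller of the two product molecules, made of N9 and N3 alone. N9-N3, the double bond of the ring, stands as a triple bond on the product side.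

What is left of the ring? The other product molecule keeps S1 between C2 and C7 as an open chain of three atoms. C2-S1 rises to a double bond. S1 bears a formal positive charge and C7 a formal negative charge, and the reactant has formal charges on neither atom.

Does any atom find a new partner? No bond joins two atoms that were apart in the reactant: the labelled atoms on the product side are paired as they were.

What sits at the reacting carbons? C2 carries two cyanomethyl groups. C7 is a member of a cyclopentane ring, and in the reactant it belongs to both rings at once.

For both reaction energies the reactant side's energy is taken off the product side's: a difference between the separate, relaxed molecules of the two sides; throughout this class one molecule becomes two; energies, geometries and harmonic frequencies alike come from B3LYP-D3(BJ)/def2-SVP, gas phase; each species counts as an ideal gas at 1 atm, 298.15 K; what is called the entropy term is minus the temperature times the change of entropy: plus where entropy is lost, minus where it is gained.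

The electronic reaction energy of this step, 16.5 kcal/mol, becomes 0.6 kcal/mol in free energy: the correction amounts to -15.9 kcal/mol.

The entropy term alone comes to -13.4 kcal/mol: two molecules move and turn freely where one did, and what was vibration is now free motion; zero-point energy and thermal enthalpy make up the other -2.5 kcal/mol of the correction.

For the 8,900 computed steps of whatever class in which one molecule becomes two, the largest with 27 non-hydrogen atoms, the median correction is -15.2 kcal/mol, four in five from -17.1 kcal/mol to -13.4 kcal/mol; a step of an unknown class can go by the rule by the count of molecules: take 15.2 kcal/mol off its electronic reaction energy, with a margin of 1.9 kcal/mol. The margin is too narrow for some kinds of splitting, though, which take off about 18 kcal/mol.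

Taken by itself, this class has 36 counted steps with a median correction of -15.4 kcal/mol, and -16.4 kcal/mol to -14.7 kcal/mol holds four in five; the step told here stands inside that range.

Knowing the class sharpens the estimate: take 15.4 kcal/mol off the electronic reaction energy of a further step to reach the one in free energy, margin 1.0 kcal/mol, and at least four in five of the counted corrections lie that near the median; the two margins come from how far the corrections scatter; the error of the level itself is in neither.

Worked on this step, the rule by the count of molecules gives 1.3 kcal/mol; the calculation has 0.6 kcal/mol; the two lie 0.7 kcal/mol apart, inside the count's margin of 1.9 kcal/mol.

The class's rule, worked likewise: 16.5 kcal/mol less 15.4 kcal/mol gives 1.1 kcal/mol, and that lies 0.5 kcal/mol from the computed 0.6 kcal/mol, inside the class's margin of 1.0 kcal/mol; here the class's rule comes nearer. With the geometries unchanged, a better level, ωB97M-V/def2-TZVP, gives this step an electronic reaction energy of +12.3 kcal/mol. In free energy that makes -3.6 kcal/mol, which is downhill, not uphill.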